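A: Which groups stand beside the moving bond in this molecule?

`CC(C)(C)c1cc(n(n1)-c1ccc(cc1)C)NC(NCc1c(cccc1)Sc1ccc2n[n:9][c:1]([n:5]2[cH:6]1)-[c:7]1[cH:3]c(cc[c:4]1[Cl:8])O)=O`

B: Of the four atoms beside the axis, C4 bears a chlorine, C3 bears a hydrogen, N5 belongs to a fused ring and N9 is bare. That bond is C7-C1, and it joins the phenol ring to the five-membered triazole ring of a fused bicycle. The rest of the molecule hangs from the six-membered ring of that bicycle through a sulfur atom, which leads on to a benzene ring and a urea tail ending in a pyrazole.

A: What kind of motion is drawn here?

B: The step is a biaryl-type turn through the plane.

A: Which atoms meet on that path?

B: In the flat form C4 lines up with N9, and C3 with N5. H3 sits on C3, and H6 sits on the six-membered ring beside N5.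

A: Where do the energies and geometries come from?

B: The origin of structures and energies is OrbMol v2, which is a neural network potential.

A: The forecaster looked at the drawing and reasoned from the contacts alone. The arrangement with chlorine against N9 and H3 facing H6 seemed the kinder of the two flat forms, as the opposite one drove chlorine into H6. Even so, the forecaster judged it costly: chlorine and the lone pair on N9 repelled each other electrostatically, although the wide exterior angles of the five-membered ring eased the steric contact. The meeting of H3 with H6 looked like the hydrogen contacts in flat biphenyl, a real clash that splayed the bond angles, with the sulfur beside H6 adding only a little buttressing. Flattening regained some conjugation between the rings, which offset a part of the cost, while the hydroxyl group seemed too remote to matter and the long urea tail stayed a spectator. The forecaster therefore settled on a strongly twisted minimum with chlorine lying above the azole plane, and on a planar barrier that stayed moderate.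

B: Now the calculation. The twist about C7-C1 passes from about 55° through 0° at the transition state to about 65°. For the twist at the start the forecast came to 58°, about 3° too wide.

A: What happens at the two contacts?

B: At the transition state, where C4 meets N9, Cl8···N9 is down to 2.86 Å. At the transition state, where C3 meets N5, H3···H6 is down to 1.68 Å. The torsion angle C4-C7-C1-N5 measures 180° at the saddle.

A: And the bond and angle at the hinge?

B: In the first minimum C7-C1 is 1.47 Å, at the saddle point 1.48 Å, in the second minimum 1.47 Å. In the first minimum the angle C4-C7-C1 is 123°, at the saddle point 123°, in the second minimum 122°.

A: What does the path cost?

B: Gas-phase electronic energy is meant, counted from the starting form, unless noted. The path crosses a saddle point 13.4 kcal/mol above the start in electronic energy. One initial conformer lies behind the barrier. The guess for the barrier in electronic energy, 6.0 kcal/mol, was 7.4 kcal/mol too low.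

A: And with thermal terms included?

B: The same crossing carries a free energy barrier of 12.8 kcal/mol at 298 K (low modes after Grimme). The potential was fitted to ωB97M-V in def2-TZVPD.

A: How does the end of the path compare with its start?

B: Counted from the start, the final form is 5.0 kcal/mol higher in electronic energy. The free energy of the step at 298 K comes to 3.8 kcal/mol. The path also holds a return barrier of 8.4 kcal/mol in electronic energy.

A: What about the opposite passage?

B: The passage with C4 facing N5 was not computed.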